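`C=[C:9]1[O:5][C:2](=O)[C@:7]1(C)c1ccncc1`

The bonds to watch are C7-C9 and C2-O5, in this reaction: `C=[C:9]1[O:5][C:2](=O)[C@:7]1(C)c1ccncc1>>C=[C:9]=[O:5].C[C:7](c1ccncc1)=[C:2]=O`. The step drawn here, read from left to right, is a [2+2] cycloreversion of a 4-alkylidene beta-lactone to two ketenes.

The starting material, `C=[C:9]1[O:5][C:2](=O)[C@:7]1(C)c1ccncc1`, holds a four-membered ring of C2, O5, C9 and C7. C2 is the lactone carbonyl carbon, with its carbonyl oxygen outside the ring, and it is bonded to the ring oxygen O5. C9 is also bonded to O5 and carries a methylene group outside the ring. C7 is bonded to both C2 and C9, and it bears a methyl group and a pyridine ring attached through the carbon opposite the ring nitrogen. C7 is the stereocentre of the drawing.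

C7-C9 breaks and C2-O5 breaks. C7-C2 rises to a double bond, and O5-C9 rises to a double bond. One product is the parent ketene, `C=[C:9]=[O:5]`, with the methylene group on C9. The other is `C[C:7](=[C:2]=O)c1ccncc1`, a ketene whose C7 end bears the methyl group and the pyridine ring and carries no stereo mark.

Every barrier is taken from the reactant at its lowest located minimum; the structures are the gas-phase ones throughout, and a solvent model is laid on them in single-point calculations; the barriers told here are electronic energies, all at B3LYP-D3(BJ)/def2-SVP. This step has a barrier of 48.0 kcal/mol in the gas phase and one of 46.5 kcal/mol in a conductor-like polarizable continuum model of toluene, a shift of -1.5 kcal/mol with the change of medium. Taking the 55 counted steps of the class together, the shifts centre on a median of -2.5 kcal/mol, with eight of ten inside -3.6 kcal/mol to -1.5 kcal/mol; this step belongs to those counted and lies at the upper edge of that span. Should a further step of the class come up, the estimate of the barrier in the conductor-like model of toluene is the value in the gas phase less 2.5 kcal/mol; that estimate has a margin of 1.1 kcal/mol, the farthest that the span runs from its median; what the margin covers is the shift's spread among the counted steps, not a model's error. Worked through for this step, 48.0 kcal/mol less 2.5 kcal/mol equals 45.5 kcal/mol, beside 46.5 kcal/mol computed in the conductor-like model of toluene, a distance of 1.0 kcal/mol, inside the margin; the barrier in the gas phase, left as it is, lies 1.5 kcal/mol from the value computed in the conductor-like model of toluene.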